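Take nothing on trust; begin with the drawing: `C[C:7]#[C:8][CH2:5][O:1][S@@:4](=O)c1ccc([N+](=O)[O-])cc1>>C[C:7](=[C:8]=[CH2:5])[S:4](=O)(c1ccc([N+](=O)[O-])cc1)=[O:1]`. On the left, C5 is a methylene carbon standing between O1 and the triple bond C7-C8. C7 carries a methyl group, and S4 carries O1, a second oxygen and a nitrophenyl ring. On the right, S4 is bonded to C7 and to both oxygens, and C7, C8 and C5 form a chain of double bonds. As drawn, from left to right, this step is a [2,3] rearrangement of a propargyl sulfinate to an allenyl sulfone.

What must change for the right side to come from the left? C7-S4 forms and C5-O1 breaks. C8-C5 rises to a double bond, O1-S4 rises to a double bond, and C7-C8 drops to a double bond.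

Where do the structures behind any energy come from? The saddle point and the minima on both sides were optimised at B3LYP-D3(BJ)/def2-SVP in the gas phase. At the saddle point, the reacting atoms C7, C8, C5, O1 and S4 form a ring of five atoms. Every other level in this text is a single point on those geometries.

Two questions stay open. How high does the saddle point stand above the reactant end, and does the product end lie above or below that end? What follows is electronic energy at B3LYP-D3(BJ)/def2-SVP in the gas phase, with each barrier counted from the minimum at the reactant end of the path, wherever nothing else is named. The calculation finds a barrier of 33.7 kcal/mol in electronic energy above the minimum at the reactant end of the path at B3LYP-D3(BJ)/def2-SVP in the gas phase. For the whole step it arrives at a reaction energy that comes to 0.1 kcal/mol in electronic energy between the minima at the two ends of the path at B3LYP-D3(BJ)/def2-SVP in the gas phase.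

Do these numbers belong to the step alone, or also to the level? The only way to learn that is to ask another level about the same structures. First comes PBE0-D3(BJ)/def2-SVP. Its single points yield a barrier of 34.0 kcal/mol in electronic energy above the minimum at the reactant end of the path at PBE0-D3(BJ)/def2-SVP//B3LYP-D3(BJ)/def2-SVP in the gas phase. For the whole step they yield a reaction energy that comes to -3.2 kcal/mol in electronic energy between the minima at the two ends of the path at PBE0-D3(BJ)/def2-SVP//B3LYP-D3(BJ)/def2-SVP in the gas phase. How large is the shift against the level of the geometry? Set against B3LYP-D3(BJ)/def2-SVP, PBE0-D3(BJ)/def2-SVP//B3LYP-D3(BJ)/def2-SVP moves the barrier, counted from the minimum at the reactant end of the path, by 0.3 kcal/mol: the two values count as about the same; both barriers are in electronic energy in the gas phase.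

Then comes M06-2X/6-31G(d), with another functional and another basis set. Here the single points yield a barrier of 38.9 kcal/mol in electronic energy above the minimum at the reactant end of the path at M06-2X/6-31G(d)//B3LYP-D3(BJ)/def2-SVP in the gas phase. For the whole step the answer is a reaction energy that comes to -0.3 kcal/mol in electronic energy between the minima at the two ends of the path at M06-2X/6-31G(d)//B3LYP-D3(BJ)/def2-SVP in the gas phase. And the shift against the level of the geometry? Set against B3LYP-D3(BJ)/def2-SVP, M06-2X/6-31G(d)//B3LYP-D3(BJ)/def2-SVP raises the barrier, counted from the minimum at the reactant end of the path, by 5.2 kcal/mol; both barriers are in electronic energy in the gas phase. Outside that comparison, ωB97M-V/def2-TZVP, which benchmarks usually find more accurate, gives this step a barrier of 33.3 kcal/mol and a reaction energy of -11.7 kcal/mol on the same geometries.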